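`N#Cc1cccc([N:3]=[N+:9]=[N-:8])c1.C[C:5]([N+](=O)[O-])=[CH2:1]`

Let us put the bonds on the board. N3-C1 forms and N8-C5 forms, and no bond breaks outright. N3-N9 drops to a single bond, and C1-C5 drops to a single bond. N3 is the azide nitrogen that carries the aryl ring of `N#Cc1cccc([N:3]=[N+:9]=[N-:8])c1`, the ring with the cyano group, and N8 is the terminal nitrogen. In `[CH2:1]=[C:5](C)[N+](=O)[O-]`, C1 is the methylene end and C5 carries the methyl and nitro groups. Closing both new bonds gives `C[C@@:5]1([N+](=O)[O-])[CH2:1][N:3](c2cccc(C#N)c2)[N:9]=[N:8]1`, with N3, N9, N8, C5 and C1 in a ring of five atoms.

How high is the saddle point on the way there? And when we say "the barrier", which energy do we mean, and counted from where? Let us fix our terms: unless something else is named, an energy here is an electronic energy at ωB97M-V/def2-TZVP on geometries from B3LYP-D3(BJ)/def2-SVP in the gas phase, and a barrier is counted from the separated molecules. For this step the calculation finds a barrier in electronic energy above the separated molecules at ωB97M-V/def2-TZVP//B3LYP-D3(BJ)/def2-SVP in the gas phase that comes to 18.0 kcal/mol.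

Now we walk through the kinds of energy, one at a time. Zero-point energy is the vibrational energy that a molecule keeps even in its lowest vibrational state. With that term included, we write a barrier in electronic energy with zero-point energy above the separated molecules at ωB97M-V/def2-TZVP//B3LYP-D3(BJ)/def2-SVP in the gas phase that comes to 18.9 kcal/mol. Enthalpy is next, and for it we have a barrier in enthalpy above the separated molecules at ωB97M-V/def2-TZVP//B3LYP-D3(BJ)/def2-SVP in the gas phase that comes to 18.5 kcal/mol. Then we come to free energy, where the board gets a barrier in free energy (harmonic, 1 atm) above the separated molecules at ωB97M-V/def2-TZVP//B3LYP-D3(BJ)/def2-SVP in the gas phase that comes to 31.4 kcal/mol. What about the low modes? Their treatment brings us to a barrier in free energy (low modes after Grimme, 1 atm) above the separated molecules at ωB97M-V/def2-TZVP//B3LYP-D3(BJ)/def2-SVP in the gas phase that comes to 32.6 kcal/mol. Then the standard state: the harmonic treatment gives a barrier in free energy (harmonic, 1 M) above the separated molecules at ωB97M-V/def2-TZVP//B3LYP-D3(BJ)/def2-SVP in the gas phase that comes to 29.6 kcal/mol, and the low-mode treatment gives a barrier in free energy (low modes after Grimme, 1 M) above the separated molecules at ωB97M-V/def2-TZVP//B3LYP-D3(BJ)/def2-SVP in the gas phase that comes to 30.7 kcal/mol.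

Now we keep the structures as they are and change the method. The barrier in electronic energy above the separated molecules in the gas phase, always with the saddle point and the minima on both sides as optimised at B3LYP-D3(BJ)/def2-SVP, comes to 12.5 kcal/mol at B3LYP-D3(BJ)/def2-SVP, 18.7 kcal/mol at B3LYP/6-31G(d), 16.1 kcal/mol at B3LYP-D3(BJ)/def2-TZVP, 16.7 kcal/mol at M06-2X/6-311+G(d,p) and 18.0 kcal/mol at ωB97M-V/def2-TZVP. Let us take the comparisons one at a time. For the first, going from B3LYP-D3(BJ)/def2-SVP to B3LYP/6-31G(d)//B3LYP-D3(BJ)/def2-SVP, in electronic energy in the gas phase, raises the barrier, counted from the separated molecules, by 6.3 kcal/mol. For the second, going from B3LYP-D3(BJ)/def2-SVP to B3LYP-D3(BJ)/def2-TZVP//B3LYP-D3(BJ)/def2-SVP, in electronic energy in the gas phase, raises the barrier, counted from the separated molecules, by 3.7 kcal/mol. For the third, going from B3LYP-D3(BJ)/def2-SVP to M06-2X/6-311+G(d,p)//B3LYP-D3(BJ)/def2-SVP, in electronic energy in the gas phase, raises the barrier, counted from the separated molecules, by 4.2 kcal/mol.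

What remains is the surrounding medium, with two continuum models for each of two media. In the first medium, going from the gas phase to a conductor-like polarizable continuum model of acetonitrile at B3LYP-D3(BJ)/def2-SVP, in electronic energy, moves the barrier, counted from the separated molecules, by 0.0 kcal/mol, which counts as about the same, while going from the gas phase to the SMD (solvation model based on density) continuum model of acetonitrile at B3LYP-D3(BJ)/def2-SVP, in electronic energy, lowers the barrier, counted from the separated molecules, by 1.6 kcal/mol. In the second, going from the gas phase to a conductor-like polarizable continuum model of toluene at B3LYP-D3(BJ)/def2-SVP, in electronic energy, moves the barrier, counted from the separated molecules, by 0.2 kcal/mol, which counts as about the same, while going from the gas phase to the SMD (solvation model based on density) continuum model of toluene at B3LYP-D3(BJ)/def2-SVP, in electronic energy, lowers the barrier, counted from the separated molecules, by 1.1 kcal/mol.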